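Which bonds change in the step below, where does its transition state lie, and how high is its barrier?

The reaction as drawn is `Brc1ccc(-c2cc[n:8][c:1]([N:2]=[N+:7]=[N-:3])c2)cc1>>Brc1ccc(-c2cc[n:8]3[n:3][n:7][n:2][c:1]3c2)cc1`. The step drawn here, read from left to right, is an azide-tetrazole ring closure.

Begin with the reactant. A pyridine ring forms its core, and the nitrogen of that ring is N8. C1 is the ring carbon bonded directly to N8, and C1 bears the azide group. This group is a chain of three nitrogens: N2 is bonded to C1, N7 stands in the middle with a formal positive charge, and N3 is the terminal atom with a formal negative charge. The ring nitrogen and the azide group therefore sit on neighbouring positions. The ring carbon opposite N8 carries a para-bromophenyl group, and none of the bonds of that group changes in the step.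

Now the product. No atom is gained or lost, and only one molecule takes part. In the reactant, N8 and N3 are joined through C1, N2 and N7. In the product, N3 is bonded directly to N8, so the chain has closed onto the ring nitrogen. The product holds a five-membered ring fused to the six-membered ring, and four of the five atoms of the new ring are nitrogens. Going round that ring, the atoms are N8, N3, N7, N2 and C1. The drawn product carries no formal charges. N8-N3 is the new bond, and no bond breaks. C1-N2 gains double-bond character, and N2-N7 loses double-bond character.

Energies are given in electronic energy at B3LYP-D3(BJ)/def2-SVP in the gas phase, unless something else is named, and a barrier is counted from the minimum at the reactant end of the path. Bond orders are Wiberg bond orders in the IAO basis. The bond to look at along the path is N8-N3. 23% into the stretch of the path in which the bonds change, the electronic energy at B3LYP-D3(BJ)/def2-SVP in the gas phase stands at 18.5 kcal/mol above the minimum at the reactant end of the path; N8-N3 is 2.23 Å long (bond order 0.21).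

Where does the transition state lie? The transition state lies at 48% of the stretch of the path in which the bonds change. How far have the bond changes come there? Judged by how far the bond changes have come, the transition state is early. How high is the barrier? The calculation gives a 20.7 kcal/mol barrier in electronic energy above the minimum at the reactant end of the path at B3LYP-D3(BJ)/def2-SVP in the gas phase. Beside it stands a 20.2 kcal/mol barrier in electronic energy above the minimum at the reactant end of the path at ωB97M-V/def2-TZVP//B3LYP-D3(BJ)/def2-SVP in the gas phase.

At which point of the stretch is N8-N3 midway through its change? N8-N3 reaches half of its change at 60% of the stretch of the path in which the bonds change. In how many stages do the bonds change? Along the path the bonds change in one stage.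

The bond to read next is again N8-N3. 96% into the stretch of the path in which the bonds change, the electronic energy at B3LYP-D3(BJ)/def2-SVP in the gas phase stands at 6.4 kcal/mol above the minimum at the reactant end of the path; N8-N3 is 1.45 Å long (bond order 1.08). At 96% of that stretch the path is not yet at its end: the energy there lies 4.9 kcal/mol above the minimum at the product end of the path. The calculation puts the step at a 1.5 kcal/mol reaction energy in electronic energy between the minima at the two ends of the path at B3LYP-D3(BJ)/def2-SVP in the gas phase. With the geometries unchanged, a better level, ωB97M-V/def2-TZVP, gives this step a reaction energy of -4.0 kcal/mol. In electronic energy the step is therefore downhill, not uphill.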